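`C[C:9]([CH:2]=[CH2:3])=[CH2:8].C1CC1[CH:1]=[O:4]`

The ring in which the bonds change has six atoms, C8, C9, C2, C3, O4 and C1, and the reaction as drawn labels them: `C[C:9]([CH:2]=[CH2:3])=[CH2:8].C1CC1[CH:1]=[O:4]>>C[C:9]1=[CH:2][CH2:3][O:4][C@H:1](C2CC2)[CH2:8]1`.

The step drawn here, read from left to right, is a hetero-Diels-Alder reaction of a diene with a heterodienophile.

What are the molecules on the two sides? The left side holds two. The diene is `[CH2:3]=[CH:2][C:9](=[CH2:8])C`, its double bonds C8-C9 and C2-C3 joined through the single bond C9-C2. The aldehyde is `[O:4]=[CH:1]C1CC1`, with C1-O4 as its carbon-oxygen double bond. The right side holds one molecule, `CC1=CCO[C@H](C2CC2)C1`, with a ring of five carbons and one oxygen.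

Which bonds are new on the product side? C8-C1 forms, joining a methylene end of the diene to the aldehyde carbon, and C3-O4 forms, joining the other methylene end to the aldehyde oxygen.

Which bonds are gone? No bond between labelled atoms is lost outright. C8-C9 drops to a single bond, C2-C3 drops to a single bond and C1-O4 drops to a single bond, while C9-C2 rises to a double bond.

What sits at the reacting atoms? C9 bears a methyl group, and C1 bears a cyclopropyl group and a hydrogen. In the product C1 is a stereocentre, drawn with a single configuration.

Throughout this class two molecules become one; each reaction energy is the difference between the separate, relaxed molecules of the two sides: what the product side has, less what the reactant side has; geometries, harmonic frequencies and energies are all computed at B3LYP-D3(BJ)/def2-SVP in the gas phase. In electronic energy the reaction energy is -24.7 kcal/mol, with zero-point energy -19.7 kcal/mol: this step's correction comes to +5.0 kcal/mol. The correction is a change in zero-point energy, the energy that every vibration keeps even at absolute zero: where two molecules join, part of their translation and rotation turns into new vibrations, which add to the product side's zero-point energy.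

Leaving the class aside and counting all 22,029 computed steps in which two molecules become one, none larger than 28 non-hydrogen atoms, the correction has a median of +4.5 kcal/mol, and four in five lie between +3.4 kcal/mol and +5.6 kcal/mol; without a class to go by, the estimate is the electronic reaction energy plus 4.5 kcal/mol, give or take 1.1 kcal/mol. That margin comes from the classes counted, most of them cycloadditions, and holds less often outside them. Counting this class alone, 648 steps give a median correction of +5.0 kcal/mol, four in five between +3.4 kcal/mol and +5.7 kcal/mol; this step's own correction lies inside that range. With the class known, add 5.0 kcal/mol to a further step's electronic reaction energy to get the one with zero-point energy, with a margin of 1.6 kcal/mol (how far that range reaches from its median); the margins told here describe the correction's spread, not the reaction energy's accuracy.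

On this step, by the count of molecules alone, -24.7 kcal/mol plus 4.5 kcal/mol gives -20.2 kcal/mol, 0.5 kcal/mol from the computed -19.7 kcal/mol: inside the count's margin of 1.1 kcal/mol. With the class's median, -24.7 kcal/mol plus 5.0 kcal/mol, the estimate for this step, -19.7 kcal/mol, meets the computed value to the tenth; of the two the class's rule lands nearer.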